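`N#Cc1ccc(/[CH:4]=[O+:9]/[BH3-:7])cc1`

An aromatic ring with a cyano group para to the reacting carbon C4, and three hydrogens on the reacting boron B7, are what the drawing places at the two ends of the change: `N#Cc1ccc(/[CH:4]=[O+:9]/[BH3-:7])cc1>>N#Cc1ccc([CH2:4][O:9][BH2:7])cc1`. As drawn, from left to right, this step is a hydride shift from boron to carbon in the Lewis adduct of a borane and a carbonyl compound. The molecule on the left, `N#Cc1ccc(/[CH:4]=[O+:9]/[BH3-:7])cc1`, is para-cyanobenzaldehyde held through its carbonyl oxygen O9 to a borane unit at B7. It bears two formal charges, a positive one on O9 and a negative one on B7, and they cancel over the whole molecule. C4 and O9 share a double bond there, and C4 has one hydrogen of its own. The molecule on the right, `N#Cc1ccc([CH2:4][O:9][BH2:7])cc1`, is an alkoxyborane: a para-cyanobenzyl group on O9, with two hydrogens left on B7 and no formal charge on any atom. One molecule stands on each side of the arrow. The H7-C4 bond is new on the product side, and the B7-H7 bond is gone. The C4-O9 bond drops to a single bond, and C4 then carries two hydrogens, the former H7 among them. In this class one molecule becomes another; the two reaction energies told here are taken between the reactant and the product, each at its lowest located minimum, as the product side's energy less the reactant side's; everything here is at B3LYP-D3(BJ)/def2-SVP in the gas phase, the geometries and harmonic frequencies too; 298.15 K, every species an ideal gas at 1 atm. A correction of +1.8 kcal/mol leads from this step's reaction energy of -34.0 kcal/mol in electronic energy to -32.2 kcal/mol in free energy. This correction is made of +2.2 kcal/mol in zero-point energy and thermal enthalpy and -0.4 kcal/mol in the entropy term. For the 14,077 computed steps of whatever class in which one molecule becomes another, the largest with 26 non-hydrogen atoms, the correction has a median of 0.0 kcal/mol, and four in five lie between -1.7 kcal/mol and +2.8 kcal/mol; without a class to go by, the estimate is the electronic reaction energy itself, give or take 2.8 kcal/mol. Counting this class alone, 253 steps give a median correction of +2.8 kcal/mol, four in five between +1.7 kcal/mol and +3.7 kcal/mol; this step's own correction lies inside that range. For a further step of the class: add 2.8 kcal/mol to its electronic reaction energy to obtain the one in free energy; margin 1.1 kcal/mol, as far as that range reaches from the median; what the margin covers is the correction's spread, not the error of a reaction energy. Worked on this step, the rule by the count of molecules keeps -34.0 kcal/mol; computed: -32.2 kcal/mol; 1.8 kcal/mol apart, inside the count's margin of 2.8 kcal/mol. With the class known, -34.0 kcal/mol plus 2.8 kcal/mol comes to -31.2 kcal/mol, which leaves 1.0 kcal/mol to the computed -32.2 kcal/mol, inside the class's margin of 1.1 kcal/mol; of the two the class's rule lands nearer.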